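The trifluoromethyl member: `FC(F)(F)[C:8]#[CH:7].Cl[B:5](Cl)[Cl:4]>>FC(F)(F)/[C:8](=[CH:7]/[Cl:4])[B:5](Cl)Cl`. The 2-thienyl member: `c1csc([C:8]#[CH:7])c1.Cl[B:5](Cl)[Cl:4]>>Cl[B:5](Cl)/[C:8](c1cccs1)=[CH:7]\[Cl:4]`. The two reactions shown share their class: either one, taken from left to right as drawn, is a haloboration of an alkyne, boron and the halogen adding to one side over four centres.

Same in both the trifluoromethyl member and the 2-thienyl member: one partner on the left-hand side is boron trichloride, three chlorines on B5, one of them Cl4, and the other partner is a terminal alkyne, with C8 triple-bonded to C7 and a hydrogen on C7. The right-hand side of each is a single molecule, an alkene with a chlorine on one end and a dichloroboryl group on the other. New on that side are C8-B5 and C7-Cl4. B5-Cl4 is gone, and C8-C7, a triple bond on the left, is drawn as a double bond on the right. Cl4 on C7 and B5 on C8 stand cis across that double bond in both drawings. The one group changed is the substituent on C8. The trifluoromethyl member has a trifluoromethyl group there, bound through its carbon; the 2-thienyl member has a 2-thienyl group, a five-membered sulfur ring bound through the ring carbon next to sulfur. On both sides of each reaction that group sits directly on C8, an atom whose bonds change, and next to C7.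

What is compared throughout is the reaction energy at B3LYP-D3(BJ)/def2-SVP in the gas phase; one definition serves both members: right-hand side less left-hand side, taken between the separate, relaxed molecules of the two sides; two reaction energies within 1.0 kcal/mol of each other are too close to call; otherwise the more negative one is named as the lower; structures are not part of the comparison: reactants and products are those of B3LYP-D3(BJ)/def2-SVP, and so are the harmonic frequencies; in the free energies the temperature is 298.15 K and each molecule is an ideal gas at 1 atm; where two molecules become one, the free motion of two is traded for vibration in one, and the entropy so lost puts the reaction energy in free energy above the electronic one. For the reaction energy in electronic energy the calculation returns -25.7 kcal/mol for the trifluoromethyl member and -18.8 kcal/mol for the 2-thienyl member: a difference of 6.9 kcal/mol, and the trifluoromethyl member lies lower. In free energy the trifluoromethyl member shows a reaction energy of -12.7 kcal/mol, the 2-thienyl member one of -5.8 kcal/mol: a difference of 6.9 kcal/mol, and the trifluoromethyl member lies lower. Subtracting the trifluoromethyl member's reaction energy from the 2-thienyl member's gives the energy of a formal exchange: the 2-thienyl member's reaction forwards, the trifluoromethyl member's backwards. Between electronic energy and free energy the shifts in reaction energy are +13.0 kcal/mol for the trifluoromethyl member, +13.0 kcal/mol for the 2-thienyl member: the difference stays at +6.9 kcal/mol, the same to the tenth. For 52 counted pairs from 61 reactions of the class, a reaction energy shifts by 14.0 kcal/mol in the median, a difference by 0.4 kcal/mol (sizes only); eight in ten differences change by 0.8 kcal/mol at most; ranking is possible in electronic energy for 28 pairs: in free energy the ranking comes out the same in 25, opposite in none, too close to call in 3; the pairs counted for the class include this pair. If a pair is a new one of this class, the difference in free energy can be put equal to the one in electronic energy, a rule that is off by 0.8 kcal/mol or less eight times out of ten; in 25 of the 28 ranked pairs the lower member stays the same; one reaction energy alone shifts by 14.0 kcal/mol in the median, at least double the 0.4 kcal/mol of a difference; the accuracy of the harmonic treatment is not what these counts test. In this pair the difference is the same to the tenth at both settings, within the rule's 0.8 kcal/mol; in electronic energy as in free energy, the lower reaction energy belongs to the trifluoromethyl member.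

How often such an estimate holds was counted on some computed cases of the class; for further cases it may hold less often.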